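Start with the chain you have in front of you, `CO[C:7](/[CH:11]=[CH:3]\[CH:1]=[CH:6]/[CH3:2])=[CH:9]\F`, and read it from the methyl end. C2 is a methyl carbon, it carries the hydrogen H2, and it is joined to C6. C6 is double-bonded to C1, C1 is singly bonded to C3, and C3 is double-bonded to C11. C11 is joined to C7, which bears a methoxy group and is double-bonded to C9. C9 carries the fluorine. So you are looking at three double bonds in one unbroken row, with a methyl group at one terminus and a fluorine at the other.

Where can H2 go? Two destinations are on offer. Here is the one-five hydrogen shift to ZZ-triene: `COC(=C\F)/[CH:11]=[CH:3]\[CH:1]=[CH:6]/[CH3:2]>>CO/C(=C\F)[CH2:11]/[CH:3]=[CH:1]\[CH:6]=[CH2:2]`. H2-C2 breaks and H2-C11 forms. C2-C6 and C1-C3 each rise to a double bond, while C6-C1 and C3-C11 each drop to a single bond. C11 ends up as a methylene carbon, and the double bond that bears the fluorine stays as drawn. Its three double bonds no longer stand in one unbroken row.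

And the other destination? Here is the one-seven hydrogen shift to EZ-triene: `CO[C:7](/[CH:11]=[CH:3]\[CH:1]=[CH:6]/[CH3:2])=[CH:9]\F>>CO/[C:7](=[CH:11]/[CH:3]=[CH:1]\[CH:6]=[CH2:2])[CH2:9]F`. Again H2-C2 breaks, but now H2-C9 forms. C2-C6, C1-C3 and C11-C7 each rise to a double bond, while C6-C1, C3-C11 and C7-C9 each drop to a single bond. The fluorine now sits on a fluoromethyl group, and the three double bonds still stand in one unbroken row, the last of them bearing the methoxy group.

What would you expect from the drawings alone? The forecaster reasoned that the one-five shift would need a flat, compact cyclic arrangement with a high barrier. It thought that the one-seven shift would pass through a helical arrangement, which a chain of cis double bonds should reach with ease. It reasoned that the longer conjugated array should also ease the passage of the hydrogen. The methoxy group on C7 should help the one-seven path, since it stands in the array that this shift crosses. The forecaster expected that the conjugated one-seven product would be the more favourable outcome and that this would lower its barrier further. The forecaster expected that the one-seven shift would have the lower barrier, and it guessed the size of the gap as well.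

What follows is electronic energy at ωB97M-V/def2-TZVP on geometries from B3LYP-D3(BJ)/def2-SVP in the gas phase wherever nothing else is named, with each barrier counted from the reactant at its lowest located minimum. The blind forecast that the one-seven hydrogen shift to EZ-triene path would have the lower barrier holds: the barrier in electronic energy above the reactant at its lowest located minimum at ωB97M-V/def2-TZVP//B3LYP-D3(BJ)/def2-SVP in the gas phase on the one-seven hydrogen shift to EZ-triene path, 28.4 kcal/mol, is lower than that on the one-five hydrogen shift to ZZ-triene path, 39.7 kcal/mol. On the size of the gap, the blind forecast of 9.0 kcal/mol for the gap by which the one-seven hydrogen shift to EZ-triene path would lie below the other, both barriers taken in electronic energy above the reactant at its lowest located minimum at ωB97M-V/def2-TZVP//B3LYP-D3(BJ)/def2-SVP in the gas phase, came out 2.3 kcal/mol too small.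

The one-seven hydrogen shift to EZ-triene path is favoured over the one-five hydrogen shift to ZZ-triene path, of the paths computed. Set side by side, the barrier in electronic energy above the reactant at its lowest located minimum at ωB97M-V/def2-TZVP//B3LYP-D3(BJ)/def2-SVP in the gas phase of the one-five hydrogen shift to ZZ-triene path lies 11.3 kcal/mol above that of the one-seven hydrogen shift to EZ-triene path.

What do the two transition states look like? By bond order is meant the Wiberg bond order in the IAO basis, by charge the IAO charge, at B3LYP-D3(BJ)/def2-SVP. Follow H2 on its way to C11: H2-C11 has made 47% of its change in bond order at the transition state of the one-five hydrogen shift to ZZ-triene path. At the transition state of the one-five hydrogen shift to ZZ-triene path, H2-C2 and H2-C11 are about equally far along. Now follow H2 on its way to C9: H2-C9 has made 46% of its change in bond order at the transition state of the one-seven hydrogen shift to EZ-triene path. H2-C2 and H2-C9 are about equally far along at the transition state of the one-seven hydrogen shift to EZ-triene path. And where does each saddle point stand along its path? The transition state is central in both paths.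

Look next at the methyl end, which the two paths share. There, the two paths are about the same in the share of its change in bond order that H2-C2 has made, the charge on H2 and the charge on C2, all at the transition state.

The atom that receives H2 is where the paths part. The calculation shows a charge of -0.21 e on C11 at the transition state of the one-five hydrogen shift to ZZ-triene path, and beside it a charge of 0.08 e on C9 at the transition state of the one-seven hydrogen shift to EZ-triene path.

How do the two products compare with the starting chain? The reaction energy in electronic energy between the separate, relaxed molecules of the two sides at ωB97M-V/def2-TZVP//B3LYP-D3(BJ)/def2-SVP in the gas phase on the one-seven hydrogen shift to EZ-triene path, -4.0 kcal/mol, is lower than that on the one-five hydrogen shift to ZZ-triene path, 1.7 kcal/mol.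

For one further comparison, take the barriers at the level of the geometries: the barrier in electronic energy above the reactant at its lowest located minimum at B3LYP-D3(BJ)/def2-SVP in the gas phase on the one-five hydrogen shift to ZZ-triene path, 39.4 kcal/mol, is higher than that on the one-seven hydrogen shift to EZ-triene path, 23.4 kcal/mol.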